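The bonds to be made and broken can be read straight off the labelled reaction: `COC(=O)[N-:2][N+:3](C)=[CH2:6].CO[CH:5]=[CH2:8]>>COC(=O)[N:2]1[N:3](C)[CH2:6][CH2:8][C@@H:5]1OC`. The step drawn here, read from left to right, is a 1,3-dipolar cycloaddition of an azomethine imine to an alkene. Two new bonds form. C6-C8 joins the methylene carbon of the azomethine imine to the terminal carbon of the alkene, and N2-C5 joins the negatively charged nitrogen to the alkene carbon that carries the oxygen. Two double bonds give way in the same step: C6-N3 drops to a single bond, and C8-C5 drops to a single bond. As drawn, every other connection in the two molecules stays as it is.

Now the two molecules, one at a time. The azomethine imine `COC(=O)[N-:2][N+:3](C)=[CH2:6]` is a chain of three atoms, C6, N3 and N2. C6 is a plain methylene end, with two hydrogens and no other group. N3 carries the formal positive charge, bears a methyl group and is double-bonded to C6. N2 carries the formal negative charge and bears a methoxycarbonyl group, so a carbonyl carbon stands directly beside this nitrogen.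

The alkene `CO[CH:5]=[CH2:8]` has two different ends. C8 is a methylene end with two hydrogens. C5 bears one hydrogen and a methoxy group, attached through its oxygen.

The product is `COC(=O)[N:2]1[N:3](C)[CH2:6][CH2:8][C@@H:5]1OC`. Its five-membered ring is made up of two nitrogens and three carbons, and the two nitrogens stay bonded to each other. Neither nitrogen carries a formal charge any more. C6 is now bonded to N3 and C8, and C8 is bonded to C6 and C5, which leaves two neighbouring methylene groups in the ring. C5 is a ring carbon holding its hydrogen and its methoxy group, bonded to N2 and C8, and it is drawn with a defined configuration. N2 keeps the methoxycarbonyl group and N3 keeps the methyl group, so three neighbouring ring atoms each carry a group. The path runs through the endo transition state, and it was traced from the saddle point down to both ends.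

Counted from the complex of the two partners, the energies are electronic, at B3LYP-D3(BJ)/def2-SVP in the gas phase; how far a bond has come is measured by the share made of its change in Wiberg bond order from end to end of the path. The step has a barrier of 6.3 kcal/mol and a reaction energy of -45.0 kcal/mol. At the saddle point C6-C8 measures 2.24 Å (bond order 0.34) and N2-C5 measures 2.46 Å (bond order 0.18). 26%: so far, on the mean, the two forming bonds have come at the saddle point; over 120 steps of the class, computed alike, the median is 31%, and the middle eight tenths run from 27% to 34%: this step lies at the lower edge of that span, within a point of its end. Halved at the median of their reaction energies, -37.5 kcal/mol, these steps show a median of 31% at the saddle points of the more downhill half and of 32% in the other half: within a point of each other: in this class the two halves do not part; this step is of the more downhill half. Three classes, computed alike and ordered by their median reaction energies, each with that median and, behind it, the median of how far the bonds have come at its saddle points: this step's class, 120 steps: -37.5 kcal/mol, 31%; a 1,3-dipolar cycloaddition of a diazo compound to an alkene, 657 steps: -23.3 kcal/mol, 34%; a Diels-Alder reaction of an azine with an alkene, 210 steps: -7.0 kcal/mol, 42%. A next step of this step's class has 4 points to allow for around the class's median: eight of ten or more of its steps keep within that. At the more reliable ωB97M-V/def2-TZVP the median reaction energy for the 1,3-dipolar cycloaddition of a diazo compound to an alkene would be about -31 kcal/mol in place of -23.3 kcal/mol. At ωB97M-V/def2-TZVP the median reaction energy for the Diels-Alder reaction of an azine with an alkene would be about -13 kcal/mol in place of -7.0 kcal/mol.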